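Question: follow the transfer of two hydrogens from `CO` to `[H]/N=N\C(C)=N\[H]` along its reaction path, and say where the transition state lies, how the four bonds to hydrogen stand there, and how high the barrier is.

At the reactant end nothing has changed yet, and the structures alone speak. With labels, the first molecule is `[OH:1][CH3:4]`. O1 carries H1, C4 carries H4, and O1 and C4 are joined by a single bond. The second molecule is `[H]/N=N\[C:6](C)=[N:8]\[H]`. C6 is doubly bonded to N8, bears a methyl group, and is also attached to a nitrogen-nitrogen double bond that appears unchanged in the product. The products are `[O:1]=[CH2:4]` and `[H]/N=N\[CH:6](C)[NH2:8]`.

Reading the two sides against each other gives the bonds that change. O1-H1 breaks and C4-H4 breaks. H1-N8 forms and H4-C6 forms. C4-O1 rises to a double bond, and C6-N8 drops to a single bond. The reacting atoms O1, H1, N8, C6, H4 and C4 close a ring of six atoms at the transition state.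

Three things are open. Where on the path does the transition state come? How do the four bonds to hydrogen compare there? How high is the barrier?

Two conventions are needed for the walk along the path: bond orders are Wiberg bond orders in the IAO basis and charges are IAO charges. For the energies, the level is B3LYP-D3(BJ)/def2-SVP in the gas phase and the energies are given in electronic energy, unless something else is named; a barrier is counted from the complex of the two partners.

The place to look at the start of the stretch is the two gaps across which the hydrogens must travel, from H1 to N8 and from H4 to C6, set against the two bonds that still hold these hydrogens. In the calculation, at 1% of the stretch of the path in which the bonds change the electronic energy at B3LYP-D3(BJ)/def2-SVP in the gas phase is 14.0 kcal/mol above the complex of the two partners, with H4-C6 at 1.92 Å (bond order 0.05), H1-N8 at 1.63 Å (0.15), C4-H4 at 1.12 Å (0.90), O1-H1 at 0.99 Å (0.73).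

Does the path run through an intermediate between here and the products? According to the computed profile, the path has a single stage.

Next comes the top of the profile. Along the computed path, the transition state comes at 35% of the stretch of the path in which the bonds change, and judged by how far the bond changes have come, the transition state is central.

Now the four bonds at that point, taken in pairs. Each hydrogen has one bond that it gives up and one that it takes on. For H1, at the transition state, O1-H1 and H1-N8 are about equally far along. For H4, C4-H4 and H4-C6 are about equally far along at the transition state. How do the two hydrogens compare with each other? For the two new bonds, at the transition state, H4-C6 is less advanced than H1-N8. For the two old bonds, at the transition state, C4-H4 is less advanced than O1-H1.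

The same four bonds can also be placed on the path itself. On the side of H1, O1-H1 reaches half of its change at 32% of the stretch of the path in which the bonds change, and H1-N8 reaches half of its change at 32% of that stretch. On the side of H4, C4-H4 reaches half of its change at 39% of that stretch, and H4-C6 reaches half of its change at 40% of that stretch.

Beyond the top, the thing to check is which partner each hydrogen now stands beside, and what remains of its link to the oxygen or the carbon that it came from. The optimised path shows that at 50% of the stretch of the path in which the bonds change the electronic energy at B3LYP-D3(BJ)/def2-SVP in the gas phase is 23.4 kcal/mol above the complex of the two partners, with H4-C6 at 1.19 Å (bond order 0.68), H1-N8 at 1.05 Å (0.76), C4-H4 at 1.55 Å (0.22), O1-H1 at 1.51 Å (0.15).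

What remains is the height of the top itself. The path's own value is a barrier of 32.2 kcal/mol in electronic energy above the complex of the two partners at B3LYP-D3(BJ)/def2-SVP in the gas phase. On the same geometries, the second level yields a barrier of 37.5 kcal/mol in electronic energy above the complex of the two partners at ωB97M-V/def2-TZVP//B3LYP-D3(BJ)/def2-SVP in the gas phase.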